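Notes for later. Start at the reactant end of the path, with the two partners as drawn and every bond where the structures put it.

One partner is `C[Si](C)(C)C[N:5]=[N+:8]=[N-:6]`: a silicon atom with three methyl groups, tied through a methylene carbon to N5, then the chain N5, N8, N6. N8 carries the formal plus charge and N6 the formal minus. The other partner is `C[C:4]1=[CH:3]C1`: a three-membered carbon ring with the double bond C3-C4, a methyl group on C4 and a hydrogen on C3.

The whole step, with labels, is `C[Si](C)(C)C[N:5]=[N+:8]=[N-:6].C[C:4]1=[CH:3]C1>>C[Si](C)(C)C[N:5]1[N:8]=[N:6][C@@:4]2(C)C[C@@H:3]12`.

As drawn, from left to right, this step is a 1,3-dipolar cycloaddition of an azide to an alkene.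

Reading the drawing, two bonds form: N5-C3 and N6-C4. C3-C4 drops to a single bond. N5-N8 drops to a single bond as well. The product `C[C@:4]12C[C@H:3]1[N:5](C[Si](C)(C)C)[N:8]=[N:6]2` holds a five-membered ring fused to the three-membered one along C3-C4. Walking round the new ring gives N5, N8, N6, C4, C3. The methyl group on C4 and the silicon arm on N5 stay where they are in the drawing.

Here the level is B3LYP-D3(BJ)/def2-SVP in the gas phase, energies are told in electronic energy and a barrier is measured from the complex of the two partners, save where something else is named. The charges are IAO charges and the bond orders are of Wiberg's kind, in the IAO basis.

Where on the way does the transition state lie? The transition state is reached at 32% of the stretch of the path in which the bonds change. The atoms to watch are N5, C3, N6 and C4. 32% into the stretch of the path in which the bonds change, the electronic energy at B3LYP-D3(BJ)/def2-SVP in the gas phase stands at 15.0 kcal/mol above the complex of the two partners; N5-C3 is 2.23 Å long (bond order 0.25), N6-C4 is 2.27 Å long (0.25).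

How high is that saddle point? The computed climb comes out as a 15.0 kcal/mol barrier at B3LYP-D3(BJ)/def2-SVP in the gas phase, in electronic energy, above the complex of the two partners. Right beside it stands an 18.9 kcal/mol barrier at ωB97M-V/def2-TZVP//B3LYP-D3(BJ)/def2-SVP in the gas phase, in electronic energy, above the complex of the two partners.

How far have the two forming bonds come at the saddle point? At the transition state the two forming bonds stand, on average, at 25% of their change in bond order; under 40% counts as early and over 60% as late, so it is early; the per cent of the stretch measures something else, the place on the way. Which of the two has come further there? N5-C3 and N6-C4 are about equally far along at the transition state.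

The two forming bonds end on different carbons: C3 has a hydrogen, C4 has a methyl group. Do N5-C3 and N6-C4 change together or one after the other? Along the path N5-C3 and N6-C4 change together. And where does each reach the midpoint of its change? N5-C3 has made half of its change by 52% of the stretch of the path in which the bonds change, and N6-C4 has made half of its change by 52% of that stretch. The path runs in one stage.

Then N5-C3 and N6-C4 once more, on the far side of the saddle point. 97% into the stretch of the path in which the bonds change, the electronic energy at B3LYP-D3(BJ)/def2-SVP in the gas phase stands at 35.8 kcal/mol below the complex of the two partners; N5-C3 is 1.55 Å long (bond order 0.95), N6-C4 is 1.54 Å long (0.96). The path goes on beyond the point at 97% of that stretch: the energy there is still 13.3 kcal/mol above the minimum at the product end of the path. The calculation gives a reaction energy of -49.1 kcal/mol at B3LYP-D3(BJ)/def2-SVP in the gas phase, in electronic energy, between the minima at the two ends of the path.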